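What has to change in this step, and how high is the barrier: `c1cccc(c1)-c1cnc(/[NH+:6]=[C:4](/c2ccc(cc2)F)C)c(C(NC(C)(C)C)=O)n1.[cH:2]1cc[nH:9][c:1]1C.c1c(OP([O-])(=O)Oc2ccccc2)cccc1>>C(C)(NC(=O)c1nc(-c2ccccc2)cnc1[NH:6][C@:4](C)(c1ccc(F)cc1)[C@@H:2]1[C:1](C)=[NH+:9]C=C1)(C)C.c1ccccc1OP(=O)([O-])Oc1ccccc1`?

Look at the bonds. One bond forms, C4-C2, and as drawn none breaks. C4-N6 becomes a single bond. C2-C1 drops to a single bond as well, and C1-N9 becomes a double bond.

The drawing shows an addition of an indole or pyrrole to an iminium ion, with a phosphate beside both.

Now the groups on the reacting atoms. C4 carries a methyl group and a fluorophenyl ring. N6 carries a hydrogen, the formal positive charge and a six-membered ring with two ring nitrogens. In the pyrrole, C2 bears a hydrogen and is bonded to C1, which bears the other methyl group, and C1 is bonded to N9. In the product, the formal positive charge stands on N9, and C2 has four single bonds. The diphenyl phosphate is drawn the same on both sides.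

That leaves three questions. How long is the new bond at the transition state? What are the bond orders of the four changing bonds there? How high does the barrier lie, and where does the step come out?

Take the length. The optimised structures have C4-C2 measuring 2.03 Å in the transition state and C4-C2 at 1.59 Å in the path's last minimum.

The bond orders are Wiberg's, taken from GFN2-xTB. For the new bond and its neighbour on C4, the computation returns C4-C2 with a bond order of 0.41 in the transition state and C4-N6 with a bond order of 1.27. Inside the five-membered ring, it has C2-C1 with a bond order of 1.22 and C1-N9 with a bond order of 1.43.

Now the energies: the measure is gas-phase free energy (Grimme's treatment of low modes, at 298 K and 1 atm), from the starting minimum, if nothing else is said; at the reactant end the molecules lie together as a single complex. The source of coordinates and energies is a neural network potential named OrbMol v2. For this step the calculation finds a 20.7 kcal/mol barrier. The balance of the step is a reaction energy that comes to 14.5 kcal/mol between the two end minima, where the products remain together as an ion pair. The barrier rests on one initial conformer. The potential approximates ωB97M-V/def2-TZVPD. A correction fitted to DFT on related steps raised the energy of the saddle point by four tenths of a kcal/mol.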